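What exactly is "the barrier" of this step, when one saddle point can be quoted as several different numbers?

Start with the groups on the reacting atoms in the reaction as drawn, `CO[C:7](=[O:8])[N:4](C)[Si:5](C)(C)C>>CO/[C:7]([O:8][Si:5](C)(C)C)=[N:4]\C`. On the left, N4 carries a methyl group and a trimethylsilyl group, and it is bonded to C7. C7 also carries a methoxy group and O8, which is drawn with a double bond. On the right, the trimethylsilyl group stands on O8, and N4 and C7 are joined by a double bond.

As drawn, from left to right, this step is a 1,3-shift of a silyl group from nitrogen to oxygen. The new bond is Si5-O8, while Si5-N4 breaks. In the same step, N4-C7 rises to a double bond and C7-O8 drops to a single bond.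

Now to your question. The saddle point is one structure, and a barrier is the difference between its energy and a reference energy. So the number depends on the reference and on the method that supplies the energies. How high is the saddle point? Which energy serves as the zero? How far does the number move when the method changes? And where does the step lead?

For this answer, barriers are counted from the reactant at its lowest located minimum; unless something else is named they are given in electronic energy, in the gas phase, at ωB97M-V/def2-TZVP//B3LYP-D3(BJ)/def2-SVP. The calculation finds a barrier in electronic energy above the reactant at its lowest located minimum at ωB97M-V/def2-TZVP//B3LYP-D3(BJ)/def2-SVP in the gas phase that comes to 21.6 kcal/mol.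

Only one molecule enters this step, so separated partners play no part in the count. The path does have a minimum at its reactant end, and a count can start there as well. Counted from that point, the same saddle point has a barrier in electronic energy above the minimum at the reactant end of the path at ωB97M-V/def2-TZVP//B3LYP-D3(BJ)/def2-SVP in the gas phase that comes to 21.9 kcal/mol.

Next, hold the structures still and change the method. Keeping the structures of the saddle point and of the minima on both sides as B3LYP-D3(BJ)/def2-SVP gave them, the barrier in electronic energy above the reactant at its lowest located minimum in the gas phase is 24.2 kcal/mol at B3LYP-D3(BJ)/def2-SVP, 23.6 kcal/mol at B3LYP-D3(BJ)/def2-TZVP, 22.8 kcal/mol at M06-2X/6-31G(d), 22.8 kcal/mol at PBE0-D3(BJ)/def2-SVP and 21.6 kcal/mol at ωB97M-V/def2-TZVP.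

Each of the following comparisons takes the level that produced the geometry as its reference. To begin, set against B3LYP-D3(BJ)/def2-SVP, B3LYP-D3(BJ)/def2-TZVP//B3LYP-D3(BJ)/def2-SVP moves the barrier, counted from the reactant at its lowest located minimum, by 0.6 kcal/mol, which counts as about the same, both in electronic energy in the gas phase. Next, set against B3LYP-D3(BJ)/def2-SVP, M06-2X/6-31G(d)//B3LYP-D3(BJ)/def2-SVP lowers the barrier, counted from the reactant at its lowest located minimum, by 1.4 kcal/mol, both in electronic energy in the gas phase. Then, set against B3LYP-D3(BJ)/def2-SVP, PBE0-D3(BJ)/def2-SVP//B3LYP-D3(BJ)/def2-SVP lowers the barrier, counted from the reactant at its lowest located minimum, by 1.4 kcal/mol, both in electronic energy in the gas phase.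

Where does the step lead? The step has a reaction energy of 10.4 kcal/mol in electronic energy between the minima at the two ends of the path at ωB97M-V/def2-TZVP//B3LYP-D3(BJ)/def2-SVP in the gas phase. The path shows a reaction energy of 11.5 kcal/mol in electronic energy between the minima at the two ends of the path at B3LYP-D3(BJ)/def2-SVP in the gas phase.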